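In `CS[CH:4]=[C:7]=O.C1CO[CH:9]=[CH:1]C1>>CS[C@@H:4]1[C:7](=O)[C@H:1]2CCCO[C@@H:9]12`, the left-hand molecule `CS[CH:4]=[C:7]=O` carries a methylsulfanyl group on C4, next to the carbonyl carbon C7, and the right-hand molecule `[CH:1]1=[CH:9]OCCC1` carries its ring oxygen on C9, next to the alkene carbon C1. As drawn, from left to right, this step is a [2+2] cycloaddition of a ketene with an alkene to a cyclobutanone. The ketene is an open chain of five non-hydrogen atoms, with C4-C7 as its carbon-carbon double bond and C7 also doubly bonded to oxygen. Its partner is a six-membered cyclic enol ether, and C1-C9 is the one double bond in that ring. The product side holds one molecule, `CS[C@@H:4]1[C:7](=O)[C@H:1]2CCCO[C@H:9]21`, a bicycle in which a four-membered ring and a six-membered ring share one edge. Two bonds form. C4-C9 forms between the sulfur-bearing carbon and the oxygen-bearing carbon, and C7-C1 forms between the carbonyl carbon and the remaining alkene carbon. C4-C7 drops to a single bond, and C1-C9 drops to a single bond. The new ring runs through C4, C7, C1 and C9, and C1-C9 is the shared edge. The sulfur on C4 and the ring oxygen on C9 stand on adjacent carbons of the product, joined through the new bond C4-C9. C4, C1 and C9, all doubly bonded carbons in the reactants, are drawn as stereocentres, each with a defined configuration. The class is one in which two molecules become one; a reaction energy here is the product side's energy less the reactant side's, taken between the separate, relaxed molecules of the two sides; energies, geometries and harmonic frequencies alike come from B3LYP-D3(BJ)/def2-SVP, gas phase; each species counts as an ideal gas at 1 atm, 298.15 K. The correction of this step is +17.0 kcal/mol: its reaction energy is -24.1 kcal/mol in electronic energy and -7.1 kcal/mol in free energy. The entropy term alone comes to +14.3 kcal/mol: the product is one molecule where two moved and turned freely, and that motion is now vibration; the rest of the correction, +2.7 kcal/mol, is zero-point energy and thermal enthalpy. Over all 22,021 computed steps in which two molecules become one, whatever their class, none larger than 28 non-hydrogen atoms, +18.1 kcal/mol is the median correction, and from +16.1 kcal/mol to +19.7 kcal/mol lie four in five; without a class to go by, the estimate is the electronic reaction energy plus 18.1 kcal/mol, give or take 2.0 kcal/mol. The margin is too narrow for some kinds of joining, though, whose correction is only about 15 kcal/mol. Narrowed to this class (85 counted steps) the median correction is +17.1 kcal/mol and four in five fall between +16.0 kcal/mol and +18.3 kcal/mol; this step's own correction lies inside that range. For a further step of the class: add 17.1 kcal/mol to its electronic reaction energy to obtain the one in free energy; margin 1.2 kcal/mol, as far as that range reaches from the median; the margins told here describe the correction's spread, not the reaction energy's accuracy. This step by the coarser rule: -6.0 kcal/mol, against -7.1 kcal/mol from the calculation, a gap of 1.1 kcal/mol, inside that rule's margin of 2.0 kcal/mol. Worked with the class's median, -24.1 kcal/mol plus 17.1 kcal/mol comes to -7.0 kcal/mol, 0.1 kcal/mol from the computed -7.1 kcal/mol, inside the class's margin of 1.2 kcal/mol; on this step the class's rule is the closer of the two.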